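The bonds to be made and broken stand in `CC(C)(C)C[C:1][Cl:9].C[SiH3:5]>>CC(C)(C)C[C@@H:1]([Cl:9])[SiH2:5]C`: C1-Si5 and C1-H5 form, and Si5-H5 breaks. The step drawn here, read from left to right, is an insertion of a singlet carbene into the Si-H bond of a hydrosilane. The left side holds two molecules. The carbene `CC(C)(C)C[C:1][Cl:9]` has its carbene carbon at C1, which bears the chlorine atom Cl9 and a neopentyl group, and C1 carries no hydrogen as drawn. The methylene carbon of that group is the atom bonded to C1, and a tert-butyl group ends the chain. The hydrosilane `C[SiH3:5]` is methylsilane; its silicon atom Si5 bears a methyl group and three hydrogens, and H5 is the hydrogen that changes partner. The right side holds one molecule, `C[SiH2:5][C@H:1]([Cl:9])CC(C)(C)C`. In it C1 has four drawn bonds where the carbene had two. Si5 bears C1 in the place of H5, with two hydrogens left on silicon. C1 is a stereocentre in the product, drawn with one defined configuration. The class is one in which two molecules become one; each reaction energy is the difference between the separate, relaxed molecules of the two sides: what the product side has, less what the reactant side has; the geometries, the harmonic frequencies and the energies all come from one level, B3LYP-D3(BJ)/def2-SVP in the gas phase. The electronic reaction energy of this step, -90.5 kcal/mol, becomes -84.7 kcal/mol with zero-point energy: the correction amounts to +5.8 kcal/mol. The correction is a change in zero-point energy, the energy that every vibration keeps even at absolute zero: two molecules end as one, so free motion has turned into further vibrations, and the product side holds more zero-point energy. For the 22,029 computed steps of whatever class in which two molecules become one, the largest with 28 non-hydrogen atoms, the median correction is +4.5 kcal/mol, four in five from +3.4 kcal/mol to +5.6 kcal/mol; a step of an unknown class can go by this: add 4.5 kcal/mol to its electronic reaction energy, give or take 1.1 kcal/mol. That count is mostly of cycloadditions, though, and a whole class of any kind can lie outside its margin. In this class by itself 39 steps are counted: a median correction of +5.0 kcal/mol, with four in five from +4.4 kcal/mol to +5.6 kcal/mol; this step lies over that range. The class's rule gives a further step's reaction energy with zero-point energy as its electronic reaction energy plus 5.0 kcal/mol, give or take 0.6 kcal/mol, that range's farthest reach from its median; a margin here is on the correction alone, not on the reaction energy's own accuracy. On this step the coarser rule gives -86.0 kcal/mol against -84.7 kcal/mol computed: 1.3 kcal/mol apart, outside the coarser rule's margin of 1.1 kcal/mol. The class's rule yields -90.5 kcal/mol plus 5.0 kcal/mol, that is -85.5 kcal/mol, and leaves 0.8 kcal/mol to the computed -84.7 kcal/mol: outside the class's margin of 0.6 kcal/mol; on this step the class's rule is the closer of the two.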